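`C/[CH:8]=[CH:2]\N[NH:3][CH:9]=O`

Student: The same enamine-type formylhydrazine is drawn going two ways; which bonds does each way change, and how high does each barrier come out?

Tutor: Let us read the drawing before any number. The reactant is `C/C=[CH:2]\[NH:6][NH:3][CH:9]=O`. C2 is an alkene carbon bonded to N6. Its alkene partner is C8, and C8 bears the methyl group. N6 is bonded to N3, and N3 bears the formyl group, whose carbon is C9. Each nitrogen has one hydrogen.

Channel 1 is `C/C=[CH:2]\[NH:6][NH:3][CH:9]=O>>C/C=[CH:2]\[CH:9]=O.[H]/[N:3]=[N:6]/[H]`. Here C9-C2 forms, while N3-C9 breaks and N6-C2 breaks. The product side holds two molecules, the unsaturated aldehyde `C/C=C\C=O` and the diazene `[H]/N=N/[H]`. Channel 2 is `C/[CH:8]=[CH:2]\N[NH:3][CH:9]=O>>C[CH:8]([CH:9]=O)[CH:2]1N[NH:3]1`. Here C9-C8 forms and N3-C2 forms, N3-C9 breaks, and C2-C8 drops to a single bond. The product is one molecule, `CC(C=O)C1NN1`, with a three-membered ring made of one carbon and two nitrogens. In both channels the reacting atoms form a ring of four atoms at the transition state, and both channels give up the bond between the formyl carbon and its nitrogen.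

What would one say from the structures alone? A forecaster who saw no number reasoned that both channels must sever a strong amide-like bond. For channel 1 it reasoned that the conjugated aldehyde and the departing diazene should lend their stabilisation to the transition state. It thought that C2 would be a natural partner for the formyl carbon. For channel 2 the forecaster argued that the formyl carbon would have to reach one position further while a small ring closes. It expected the methyl group on C8 to get in the formyl group's way, and it expected no help from conjugation in the product. The forecaster expected that channel 1 would have the markedly lower barrier.

A word on the energies: what follows is electronic energy at B3LYP-D3/TZVP in the gas phase wherever nothing else is named, with each barrier counted from the reactant as the data set optimised it on its own. The energies are the RGD1 data set's own, at B3LYP-D3/TZVP; the set assigned each saddle point to its reaction with a trained classifier and reports no path followed from any of them at a DFT level; bond orders and charges are ours, at B3LYP-D3(BJ)/def2-SVP on the data set's geometries. On which barrier stands where: the blind forecast that channel 1 would have the lower barrier does not hold: the barrier in electronic energy at B3LYP-D3/TZVP in the gas phase (above the reactant as the data set optimised it on its own) on channel 1, 98.0 kcal/mol, is higher than that on channel 2, 73.9 kcal/mol. As for the size of the gap, the blind forecast of 15.0 kcal/mol for the gap by which channel 1 would lie below the other, both barriers taken in electronic energy at B3LYP-D3/TZVP in the gas phase (above the reactant as the data set optimised it on its own), came out 39.1 kcal/mol too large.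

Stated for the pair, channel 2 has the lower barrier of the two channels told here, and the barrier in electronic energy at B3LYP-D3/TZVP in the gas phase (above the reactant as the data set optimised it on its own) of channel 2 lies 24.1 kcal/mol below that of channel 1. For the two product sides, the reaction energy in electronic energy at B3LYP-D3/TZVP in the gas phase (between the molecules of the two sides, each as the data set optimised it on its own) on channel 2, 24.5 kcal/mol, is lower than that on channel 1, 38.1 kcal/mol.

Now to the two saddle points themselves. For what bond order and charge mean here, the charges are IAO charges and the bond orders are of Wiberg's kind, in the IAO basis, at B3LYP-D3(BJ)/def2-SVP on the data set's geometries. In position, the transition state is central in both channels. In channel 1, on average the three forming and breaking bonds stand at 54% of their change in bond order at the transition state of channel 1, and at the transition state of channel 1, N3-C9 is less advanced than C9-C2. In channel 2, on average the three forming and breaking bonds stand at 49% of their change in bond order at the transition state of channel 2, and C9-C8 is further along than N3-C9 at the transition state of channel 2. On what the two share, the two channels are about the same in the charge on C9 and the synchronicity, all at the transition state.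

The charges on the other reacting atoms are where the two saddle points part. The calculation gives -0.30 e on N3 at the transition state of channel 1, -0.23 e on N6 and -0.18 e on C2. The other saddle point has -0.23 e on N3 at the transition state of channel 2, 0.11 e on C2 and -0.23 e on C8. N3 is the one nitrogen that changes its bonds in both channels. Which charge on N3 goes with the lower barrier?

In this pair the lower barrier in electronic energy at B3LYP-D3/TZVP in the gas phase goes with the less negative charge on N3 at the transition state.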